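Student: What has to happen to the bonds in `Clc1ccc([C:8]#[N+:6][S-:3])cc1.CS[C:2]#[C:9]C>>CS[c:2]1[c:8](-c2ccc(Cl)cc2)[n:6][s:3][c:9]1C`?

Tutor: Two bonds have to be made, C8-C2 and S3-C9. The step drawn here, read from left to right, is a 1,3-dipolar cycloaddition of a nitrile sulfide to an alkyne. Take the nitrile sulfide, `[S-:3][N+:6]#[C:8]c1ccc(Cl)cc1`, which has a chain of three reacting atoms. S3 carries a formal negative charge, N6 carries a formal positive charge, and N6 is joined to C8 by a triple bond. C8 also carries a para-chlorophenyl group, with the chlorine on the ring carbon opposite the one attached to C8. The alkyne, `C[C:9]#[C:2]SC`, has its triple bond between C2 and C9. C2 carries a methylthio group, attached through its sulfur, and C9 carries a methyl group, so neither alkyne carbon bears a hydrogen. The drawing also pairs the ends: the carbon with the aryl group meets the carbon with the methylthio group, and the terminal sulfur meets the carbon with the methyl group. The product, `CS[c:2]1[c:8](-c2ccc(Cl)cc2)[n:6][s:3][c:9]1C`, has a five-membered ring that runs S3, N6, C8, C2, C9 and back to S3. No bond breaks outright in the drawing, yet both triple bonds are gone: C8-N6 and C2-C9 are now bonds of the ring. S3 and N6 carry no formal charge in the product.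

The level is B3LYP-D3(BJ)/def2-SVP throughout, and the kind of energy is electronic; a solvent model enters by single points alone, on the geometries optimised in the gas phase; every barrier is taken from the separated molecules. The barrier of this step is 7.6 kcal/mol in the gas phase, 10.3 kcal/mol in a conductor-like polarizable continuum model of acetonitrile, a shift of +2.7 kcal/mol with the change of medium. With 413 steps of this class counted, the median shift of the barrier is +2.5 kcal/mol; eight of ten lie between +1.9 kcal/mol and +3.8 kcal/mol; this step is one of the counted; it lies within that span. When a further step of the class is taken up, add 2.5 kcal/mol to its barrier in the gas phase to estimate the one in the conductor-like model of acetonitrile, plus or minus 1.3 kcal/mol, the span's greatest distance from the median; the margin takes up the spread of the shift: how near a continuum model comes to a real solvent is another matter; with 1.3 kcal/mol of margin on 2.5 kcal/mol, eight cases of ten share the sign of the shift, while its size runs from +1.9 kcal/mol to +3.8 kcal/mol. This step's barrier by the rule is 7.6 kcal/mol plus 2.5 kcal/mol, which is 10.1 kcal/mol; computed in the conductor-like model of acetonitrile, the barrier is 10.3 kcal/mol; the gap, 0.2 kcal/mol, lies inside the margin; without the 2.5 kcal/mol of the rule the gap is 2.7 kcal/mol.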